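`N[C:6](O)=[O:5].O=[C:4]=[N:3]O`

Which bonds change when these two small molecules join, and how high is the barrier of that step?

The ring of atoms in which the bonds change holds four atoms at the saddle point, C6, O5, C4 and N3, and the reaction as drawn is `N[C:6](O)=[O:5].O=[C:4]=[N:3]O>>N[C@:6]1(O)[O:5][C:4](=O)[N:3]1O`. This step is classed by the bonds that change in it: a carbon-nitrogen bond forms, a carbon-oxygen bond forms, a carbon-nitrogen double bond becomes a single bond and a carbon-oxygen double bond becomes a single bond; the other members are steps that start from two molecules, taken from a public data set and computed anew, that share this pattern. Of a structure only the changing bonds, and which of them have an atom in common, decide on membership; 9 non-hydrogen atoms is the largest member's size.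

Take the two molecules one at a time. Carbamic acid, `N[C:6](=[O:5])O`, has C6 at its centre: this carbon carries an amino group and a hydroxyl group and is doubly bonded to O5. The other molecule, `O=[C:4]=[N:3]O`, is a chain of cumulated double bonds: C4 is doubly bonded on one side to a terminal oxygen and on the other to N3, and N3 carries a hydroxyl group. Neither molecule has a formal charge.

C6-N3 forms, joining the carbon of the acid to the nitrogen of its partner. O5-C4 forms, joining the doubly bonded oxygen of the acid to the carbon of its partner. C6-O5 drops to a single bond, and N3-C4 drops to a single bond. The product, `N[C@:6]1(O)[O:5][C:4](=O)[N:3]1O`, has a new ring: C6 now bears the amino group, the hydroxyl group, O5 and N3; C4 bears O5, N3 and a doubly bonded oxygen; N3 bears C4, C6 and its hydroxyl group.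

B3LYP-D3(BJ)/def2-SVP for energies, geometries and harmonic frequencies alike, ideal gases at 298.15 K and 1 atm each; in this class two molecules meet at the saddle point, and barriers count from the separated molecules. Zero-point energy, thermal enthalpy and entropy all change on the way up; the first two changes, and minus the temperature times the third, make the electronic barrier a free energy of activation. For this step the calculation gives 17.5 kcal/mol in electronic energy and 31.7 kcal/mol in free energy: its correction is +14.2 kcal/mol. Taken alone the entropy term amounts to +13.8 kcal/mol; joining two freely moving molecules into one unit at the saddle point trades translation and rotation for vibration. 46 steps of the class are counted: their median correction is +14.1 kcal/mol, and four of five run from +12.8 kcal/mol to +15.1 kcal/mol; this step's correction lies inside that range. The rule to carry over: electronic barrier plus 14.1 kcal/mol gives the barrier in free energy, within 1.3 kcal/mol for at least four in five counted steps. Applied here the rule yields 31.6 kcal/mol, the calculation 31.7 kcal/mol; that leaves 0.1 kcal/mol, which is inside the margin.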